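`CC(=O)/[CH:1]=[N+:5](/C)[O-:7].N#CC[CH:3]=[CH2:4]>>CC(=O)[C@@H:1]1[N:5](C)[O:7][CH2:4][C@@H:3]1CC#N`

`CC(=O)/[CH:1]=[N+:5](/C)[O-:7].C[Se][CH:3]=[CH2:4]>>C[Se][C@H:3]1[C@@H:1](C(C)=O)[N:5](C)[O:7][CH2:4]1`

As drawn, from left to right, either reaction is a 1,3-dipolar cycloaddition of a nitrone to an alkene.

The cyanomethyl member and the methylseleno member share one nitrone, and in each the alkene partner has the double bond C3-C4, with C4 as its methylene end. In the nitrone, C1 carries a hydrogen and an acetyl group and is double-bonded to N5. N5 bears a methyl group and a formal positive charge, and O7, single-bonded to N5, bears a formal negative charge. In both members two bonds form: C1-C3 joins the carbon end of the nitrone to C3, and O7-C4 joins its oxygen to the methylene end. C1-N5 drops to a single bond, and C3-C4 drops to a single bond; no bond is drawn as breaking. The formal charges on N5 and O7 are absent from the products. The one group that is changed stands directly on C3, an atom of the new bond C1-C3. In the cyanomethyl member, C3 carries a methylene group that ends in a cyano group; in the methylseleno member, C3 is bonded to a selenium atom that bears a methyl group. Each product is an isoxazolidine, a saturated five-membered ring of C1, N5, O7, C4 and C3, with the acetyl group on C1, the methyl group on N5 and the varied group on C3.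

Which barrier is the lower is said only for gaps over 1.0 kcal/mol; the energies at both levels rest on the geometries optimised at B3LYP-D3(BJ)/def2-SVP; both members' barriers are counted from the separated molecules; every barrier below is an electronic energy in the gas phase. Each member's transition state is the exo one; the endo paths are not compared here. The cyanomethyl member's barrier stands at 18.7 kcal/mol and the methylseleno member's at 20.4 kcal/mol at B3LYP/def2-SVP; between the two lies a gap of 1.7 kcal/mol, the cyanomethyl member being the lower. At B3LYP-D3(BJ)/def2-SVP the calculation gives 9.6 kcal/mol for the cyanomethyl member and 9.8 kcal/mol for the methylseleno member; the gap, 0.2 kcal/mol, is too close to call. Set against B3LYP/def2-SVP, B3LYP-D3(BJ)/def2-SVP moves the cyanomethyl member's barrier by -9.1 kcal/mol and the methylseleno member's by -10.6 kcal/mol; taken as the methylseleno member's barrier less the cyanomethyl member's, the gap is +1.7 kcal/mol at B3LYP/def2-SVP and +0.2 kcal/mol at B3LYP-D3(BJ)/def2-SVP, a move of 1.5 kcal/mol. For the 161 pairs counted in this class, which 208 reactions make up, by size, the median move is 8.5 kcal/mol for a barrier and 0.6 kcal/mol for a gap, and eight gaps of ten move by 1.1 kcal/mol or less; where the gap is called at B3LYP/def2-SVP, in 95 pairs, the order holds at B3LYP-D3(BJ)/def2-SVP in 84, turns in none and is too close to call in 11; this pair is one of those counted. When a further pair of the class is taken up, the gap at B3LYP/def2-SVP carries over to B3LYP-D3(BJ)/def2-SVP as it is, within 1.1 kcal/mol in eight cases of ten; the barriers themselves move at least twice as far: 8.5 kcal/mol in the median against 0.6 kcal/mol; the 1.1 kcal/mol comes from the spread of the gaps' moves and holds nothing of the error of either level. Worked on this pair: a move of 1.5 kcal/mol, beyond the 1.1 kcal/mol that eight of ten keep; the pair's order, called at B3LYP/def2-SVP, comes too close to call at B3LYP-D3(BJ)/def2-SVP.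

How often such an estimate holds was counted on some computed cases of the class; for further cases it may hold less often.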